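`CN(C)[C:3]([O:1][CH2:6][CH:9]=[CH2:2])=[S:8]`

A dimethylamino group sits on C3, the carbon between the two reacting heteroatoms O1 and S8, in `CN(C)[C:3]([O:1][CH2:6][CH:9]=[CH2:2])=[S:8]>>CN(C)[C:3](=[O:1])[S:8][CH2:2][CH:9]=[CH2:6]`. As drawn, from left to right, this step is a [3,3] rearrangement of an O-allylic thiono compound to the S-allylic thiolo compound, drawn as one step. On the left, C3 carries a double bond to sulfur S8 and a single bond to oxygen O1, and O1 holds the allyl chain through its methylene carbon C6. From C6 the chain runs to C9, which bears one hydrogen, and C9 is double-bonded to the terminal methylene carbon C2. On the right, the allyl chain hangs on sulfur, attached through C2, and C3 carries a carbonyl oxygen. The new bond is S8-C2, and O1-C6 breaks. C3-O1 rises to a double bond, and S8-C3 drops to a single bond. In the chain, C6-C9 rises to a double bond and C9-C2 drops to a single bond, leaving C6 as the terminal methylene carbon. One set of geometries, optimised at B3LYP-D3(BJ)/def2-SVP, serves both levels; each reaction energy is taken between the reactant and the product, each at its lowest located minimum; electronic energies in the gas phase are used throughout. This step's reaction energy reads -11.5 kcal/mol at B3LYP-D3(BJ)/def2-SVP and -12.7 kcal/mol at ωB97M-V/def2-TZVP; that is a shift of -1.2 kcal/mol. In this class, with 344 steps counted, the same change of level shifts the reaction energy by -1.3 kcal/mol in the median, by -1.9 kcal/mol to -0.8 kcal/mol in eight of ten; among those counted, this step lies inside that span. For a further step of this class, take 1.3 kcal/mol off the value at B3LYP-D3(BJ)/def2-SVP, and the result estimates its reaction energy at ωB97M-V/def2-TZVP, usually to within 0.6 kcal/mol, that span's farthest reach from its median; such a margin covers the move from one level to the other and says nothing of the error left at the second. For this step the rule yields -11.5 kcal/mol less 1.3 kcal/mol, that is -12.8 kcal/mol, against -12.7 kcal/mol at ωB97M-V/def2-TZVP; 0.1 kcal/mol apart, inside the margin.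

How often such an estimate holds was counted on some computed cases of the class; for further cases it may hold less often.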